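Which bonds change in the step `C[C:6]#[C:7]C.COCO[BH:9]OCOC>>COCO[B:9](OCOC)/[C:6](C)=[CH:7]/C`, what is each molecule on its two sides, and where does the step stand in its class?

The bonds to be made are C6-B9 and C7-H9, and the bond to be broken is B9-H9.

The step drawn here, read from left to right, is a hydroboration of an alkyne by a free monomeric borane, boron and hydrogen adding to one side over four centres.

On the left stand two molecules. The alkyne `C[C:6]#[C:7]C` is a chain of four carbons, with the triple bond C6-C7 in its middle and one methyl group on each of C6 and C7. The borane `COCO[BH:9]OCOC` has boron B9 bonded to hydrogen H9 and to two oxygen atoms; each oxygen belongs to a methoxymethoxy group, in which a methylene carbon links that oxygen to a methoxy group.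

On the right stands one molecule, `C/[CH:7]=[C:6](\C)[B:9](OCOC)OCOC`, an alkene in which C6-C7 is a double bond. H9 passes from B9 to C7. C6 carries B9 and a methyl group, and C7 carries the former H9 and a methyl group. As drawn, B9 and H9 stand cis across the double bond, and the two methyl groups stand cis to each other. The two ends of the alkyne are alike as drawn, and the labels mark C6 as the end that takes boron.

The comparison is of electronic energies in the gas phase; the two levels differ in how the energy is computed, not in the structures: the geometries are those of B3LYP-D3(BJ)/def2-SVP; reaction energies are differences between the separate, relaxed molecules of the two sides.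

For this step the calculation gives a reaction energy of -45.0 kcal/mol at B3LYP-D3(BJ)/def2-SVP and of -40.9 kcal/mol at ωB97M-V/def2-TZVP: a shift of +4.1 kcal/mol.

In this class, with 155 steps counted, the median shift is +3.7 kcal/mol and eight of ten fall between +2.9 kcal/mol and +4.3 kcal/mol; among those counted, this step lies inside that span.

On a further step of the class, the reaction energy at ωB97M-V/def2-TZVP is estimated as the one at B3LYP-D3(BJ)/def2-SVP plus 3.7 kcal/mol, give or take 0.8 kcal/mol, as far as that span reaches from the median; the margin is on the shift between the two levels alone, not on how accurate either level is.

Applied to this step, the rule turns -45.0 kcal/mol into -41.3 kcal/mol (plus 3.7 kcal/mol); at ωB97M-V/def2-TZVP the calculation gives -40.9 kcal/mol, a gap of 0.4 kcal/mol, inside the margin; taken over unchanged, the value at B3LYP-D3(BJ)/def2-SVP would lie 4.1 kcal/mol from the one at ωB97M-V/def2-TZVP.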